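Let us put both reactions on the board and read them as drawn. The first is `FC(F)(F)[C:8]([CH:3]=[C:4]=[O:2])=[O:7].C1C[C:10](=[O:5])C1>>FC(F)(F)[C:8]1=[CH:3][C:4](=[O:2])[O:5][C:10]2(CCC2)[O:7]1`, and the second is `Cl[C:8]([CH:3]=[C:4]=[O:2])=[O:7].C1C[C:10](=[O:5])C1>>Cl[C:8]1=[CH:3][C:4](=[O:2])[O:5][C:10]2(CCC2)[O:7]1`. Each has a ketene unit, with O2 on C4 and C3 joining C4 to C8. O7 is the carbonyl oxygen on C8. The partner in both reactions is cyclobutanone, `[O:5]=[C:10]1CCC1`, with O5 on C10. Two bonds must form, O7-C10 and C4-O5. The drawn product, `[O:2]=[C:4]1[CH:3]=[C:8](C(F)(F)F)[O:7][C:10]2(CCC2)[O:5]1`, has a six-membered ring with two ring oxygens. The one thing we change is the group on C8: trifluoromethyl in one member, chloro in the other. C8 forms no new bond itself, and it is directly bonded to O7, which does.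

What would we make of this from the structures alone? The forecaster pictured O5 attacking C4 as the first event, with O7 then closing onto C10. The forecaster reasoned that the rate would hang mainly on how electrophilic C4 would be. Chlorine should withdraw inductively, but it should also push lone-pair density back into the carbonyl at C8. The trifluoromethyl group should withdraw with no such back-donation and should leave C4 more electrophilic. It should also lower the basicity of O7 and hinder the closing bond a little. The forecaster concluded that the effect at C4 would outweigh this and that the trifluoromethyl member would have the lower barrier. The forecaster expected the opposing factors to keep the gap between the two barriers in check.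

Unless something else is named, an energy here is an electronic energy at ωB97M-V/def2-TZVP on geometries from B3LYP-D3(BJ)/def2-SVP in the gas phase, and a barrier is counted from the separated molecules. The blind forecast that the trifluoromethyl member would have the lower barrier holds: the barrier in electronic energy above the separated molecules at ωB97M-V/def2-TZVP//B3LYP-D3(BJ)/def2-SVP in the gas phase for the chloro member, 3.0 kcal/mol, is higher than that for the trifluoromethyl member, 0.5 kcal/mol. On the size of the difference, the blind forecast of 1.5 kcal/mol for the gap by which the trifluoromethyl member would lie below the other, both barriers taken in electronic energy above the separated molecules at ωB97M-V/def2-TZVP//B3LYP-D3(BJ)/def2-SVP in the gas phase, came out 1.0 kcal/mol too small, which counts as a hit. Going across the pair, the barrier in electronic energy above the separated molecules at ωB97M-V/def2-TZVP//B3LYP-D3(BJ)/def2-SVP in the gas phase of the chloro member lies 2.5 kcal/mol above that of the trifluoromethyl member.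

Now we look at each transition state, one bond at a time. By bond order is meant the Wiberg bond order in the IAO basis, at B3LYP-D3(BJ)/def2-SVP. We start at O7-C10, the new bond at the oxygen on C8: the share of its change in bond order that O7-C10 has made at the transition state of the trifluoromethyl member, 13%, is smaller than that at the transition state of the chloro member, 19%. Next comes C4-O5, at the ketene carbon: the share of its change in bond order that C4-O5 has made at the transition state of the trifluoromethyl member, 38%, is smaller than that at the transition state of the chloro member, 51%. Within each member we compare the two bonds: at the transition state of the trifluoromethyl member, C4-O5 is further along than O7-C10, and at the transition state of the chloro member, O7-C10 is less advanced than C4-O5. Across the pair, the transition state is early in both members. The mean share of their change in bond order that the two forming bonds have made at the transition state of the chloro member, 35%, is larger than that at the transition state of the trifluoromethyl member, 26%.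

How evenly do the bonds change? The synchronicity at the transition state of the trifluoromethyl member, 0.52, and that at the transition state of the chloro member, 0.54, are about the same. And where does the step end? The reaction energy in electronic energy between the separate, relaxed molecules of the two sides at ωB97M-V/def2-TZVP//B3LYP-D3(BJ)/def2-SVP in the gas phase for the trifluoromethyl member, -29.1 kcal/mol, is lower than that for the chloro member, -19.7 kcal/mol.

What about the share of its change in bond order that C4-O5 has made: does it go along with the barrier here?

In this pair the lower barrier in electronic energy above the separated molecules at ωB97M-V/def2-TZVP//B3LYP-D3(BJ)/def2-SVP in the gas phase goes with the smaller share of its change in bond order that C4-O5 has made at the transition state.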